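In the reaction `OC/[CH:7]=[CH:2]\[CH2:1][O:8][CH:5]=[CH2:4]>>OC[C@H:7]([CH2:4][CH:5]=[O:8])[CH:2]=[CH2:1]`, the ether oxygen O8 stands between two carbon groups. On one side it bears a vinyl group: C5 is the alkene carbon bonded to O8, and C4 is the terminal methylene carbon. On the other side it bears the methylene carbon C1, which is bonded to the alkene carbon C2. The double bond between C2 and C7 is drawn cis, and C7 carries a hydroxymethyl group, the one substituent on the chain. The hydroxyl oxygen and the methylene carbon of that group stand outside the labelled atoms, and no bond of the group changes. Read along the chain, the labelled atoms run C4, C5, O8, C1, C2, C7, with a double bond at each end of the sequence and the carbon-oxygen bond to C1 in its middle. The product shows what has to happen. There C7 is bonded to C4, and O8 has no bond to C1. C4-C7 forms and O8-C1 breaks. C5-O8 rises to a double bond, which gives an aldehyde group at C5. C1-C2 rises to a double bond, which gives a terminal vinyl group on C7. C4-C5 drops to a single bond, and C2-C7 drops to a single bond. No atom enters or leaves: reactant and product are isomers, and the step is an intramolecular rearrangement. In the product C7 carries four different groups, namely hydrogen, the hydroxymethyl group, the methylene carbon C4 and the vinyl carbon C2, and it is drawn as a stereocentre. At the saddle point the atoms C1, C2, C7, C4, C5 and O8 form a ring of six atoms with a chair shape.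

Energies are electronic, at B3LYP-D3(BJ)/def2-SVP; the barrier is counted from the minimum at the reactant end of the path; each number in a solvent rests on single points at the gas-phase geometries and is set against the gas phase; 0.5 kcal/mol or less counts as about the same. For this rearrangement the calculation gives a barrier of 26.7 kcal/mol in the gas phase. For acetonitrile, the conductor-like model lowers the barrier by 1.7 kcal/mol; SMD lowers it by 1.3 kcal/mol. For toluene, the conductor-like model lowers the barrier by 0.9 kcal/mol; SMD lowers it by 0.5 kcal/mol: the second counts as about the same as in the gas phase. In the conductor-like model the barrier comes out 0.8 kcal/mol lower in acetonitrile than in toluene. The charges are IAO charges. The labelled atoms are C1, C2, C4, C5, C7 and O8 of the drawn chain: at them C4-C7 forms, O8-C1 breaks, C5-O8 rises to a double bond, C1-C2 rises to a double bond, C4-C5 drops to a single bond and C2-C7 drops to a single bond. At the transition state the labelled atoms bear 0.18 e more charge, signs aside, than at the reactant end of the path. In every 100 steps computed alike whose labelled atoms bear over 0.10 e more charge, signs aside, at the transition state, acetonitrile in the conductor-like model lowers the barrier in 64, raises it in 16 and leaves it about the same in 20: this step belongs to the 64 with the lower barrier; in SMD acetonitrile lowers this step's barrier.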